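What can be read off the drawing before any number is asked for? The reactant `N#CC[C@@H:7]1[CH:8]=[CH:2][CH2:5][N:9]=[N:4]1` is a six-membered ring. It holds a nitrogen-nitrogen double bond, N9-N4, and a carbon-carbon double bond, C8-C2. Two saturated carbons join these units. C7 sits between N4 and C8 and bears a cyanomethyl group. C5 sits between C2 and N9 and is a plain methylene. The products are the open chain `[CH2:5]=[CH:2]/[CH:8]=[CH:7]\CC#N` and `[N:9]#[N:4]`. Two bonds must go: C7-N4 breaks and C5-N9 breaks. In the carbon chain, C7-C8 rises to a double bond, C2-C5 rises to a double bond, and C8-C2 drops to a single bond; in the departing nitrogen, N9-N4 rises to a triple bond.

What would one say from the structures alone? The forecaster reasoned that the release of dinitrogen gives a very strong pull toward the products. It reasoned that the transition state should therefore look like the reactant, and it expected an early one. The forecaster thought that the bond from the substituted carbon C7 should be the weaker of the two. It expected C7-N4 to change before C5-N9. The forecaster judged the cyanomethyl group to be a mild disturbance, so it expected a path in one stage with no intermediate. For the height of the climb, the forecaster assumed an extrusion that would be easy yet would still need some thermal push.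

A sceptic needs conventions before numbers. For the energies, the level is B3LYP-D3(BJ)/def2-SVP in the gas phase and the energies are given in electronic energy, unless something else is named; a barrier is counted from the minimum at the reactant end of the path. For the bonds, by bond order is meant the Wiberg bond order in the IAO basis, by charge the IAO charge.

Where do the two carbon-nitrogen bonds stand on the way up, and what has been paid there? In the calculation, 24% into the stretch of the path in which the bonds change, the electronic energy at B3LYP-D3(BJ)/def2-SVP in the gas phase stands at 11.8 kcal/mol above the minimum at the reactant end of the path; C7-N4 is 1.79 Å long (bond order 0.66), C5-N9 is 1.77 Å long (0.68).

How high is the top itself? The path passes over a barrier in electronic energy above the minimum at the reactant end of the path at B3LYP-D3(BJ)/def2-SVP in the gas phase that comes to 12.8 kcal/mol. A second level on the same geometries yields a barrier in electronic energy above the minimum at the reactant end of the path at ωB97M-V/def2-TZVP//B3LYP-D3(BJ)/def2-SVP in the gas phase that comes to 16.7 kcal/mol. On the height, the blind forecast of 27.0 kcal/mol for the barrier in electronic energy above the minimum at the reactant end of the path at B3LYP-D3(BJ)/def2-SVP in the gas phase lies 14.2 kcal/mol over the calculated value.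

Where on the path does that top lie? Computed along the reaction coordinate, the transition state comes at 32% of the stretch of the path in which the bonds change. As to its position, the blind forecast that the transition state would be early does not hold: judged by how far the bond changes have come, the transition state is central.

Does either carbon-nitrogen bond take the lead? Two markers are needed, one for each bond: C7-N4 reaches half of its change at 37% of the stretch of the path in which the bonds change, and C5-N9 reaches half of its change at 37% of that stretch. At the saddle point itself, C7-N4 and C5-N9 are about equally far along at the transition state. The sequence: the blind forecast that C7-N4 would change before C5-N9 along the path does not hold: along the path C7-N4 and C5-N9 change together.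

What remains of the ring near the product end? The things to look at are again the two carbon-nitrogen distances and the energy: 96% into the stretch of the path in which the bonds change, the electronic energy at B3LYP-D3(BJ)/def2-SVP in the gas phase stands at 16.6 kcal/mol below the minimum at the reactant end of the path; C7-N4 is 2.47 Å long (bond order 0.06), C5-N9 is 2.50 Å long (0.06).

Is there any pause between these points, a second stage? The blind forecast that the path would run in one stage holds: the path runs in one stage.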